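Bonds to make and break in `C=[C:9](C/[C:2](C)=[C:7](\N)O)[OH:4]>>C=[C:9]1C[C:2]1(C)[C:7](N)(O)[OH:4]`: C9-C2 and C7-O4 to make, C9-O4 to break. Sorted by what happens to the bonds, this step stands with steps that start from one molecule, from a public data set, recomputed alike, in which likewise a carbon-carbon bond forms, a carbon-oxygen bond forms, a carbon-oxygen bond breaks and a carbon-carbon double bond becomes a single bond. For the class it counts which bonds change and which of them share an atom, nothing else in the molecule; no member has more than 10 non-hydrogen atoms.

Start with the reactant: one open chain, five carbons long, with two carbon-carbon double bonds and a single methylene between them. At one end a methylene end is double-bonded to C9, and C9 carries O4 as a hydroxyl group. The chain methylene links C9 to C2. C2 bears a methyl group and is double-bonded to C7, and C7 carries an amino group and a hydroxyl group of its own.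

Now the changes. C9-C2 is a new bond across the chain methylene. C7-O4 is the new bond that puts the hydroxyl group of C9 on C7, C9-O4 is lost, and C7-C2 drops to a single bond. At the saddle point the reacting atoms C9, C2, C7 and O4 form a ring of four atoms.

New in the product is a three-membered carbon ring of C9, C2 and the chain methylene. C9 now bears the exocyclic double bond to the methylene end, C2 bears the methyl group and C7 as ring substituents, and C7 bears two hydroxyl groups and the amino group.

Both barriers are electronic energies in the gas phase, counted from the minimum at the reactant end of the path, on geometries from B3LYP-D3(BJ)/def2-SVP. The barrier of this step: 82.3 kcal/mol at B3LYP/def2-SVP; 81.6 kcal/mol at B3LYP-D3(BJ)/def2-SVP; the move, -0.7 kcal/mol. For that change the class's median is -0.6 kcal/mol over 125 steps computed alike; eight of ten lie between -1.5 kcal/mol and +0.1 kcal/mol; this step lies inside that span. The class's median move, -0.6 kcal/mol, is smaller than the allowance, so it is the allowance that counts; the barrier at B3LYP-D3(BJ)/def2-SVP of a next step computed alike is estimated by its barrier at B3LYP/def2-SVP with the class's median added, give or take 0.9 kcal/mol: in the class itself that held for eight of ten or more of the steps. If nothing is added, this step's barrier at B3LYP/def2-SVP is 0.7 kcal/mol off the one at B3LYP-D3(BJ)/def2-SVP; the sum with the median, 81.7 kcal/mol, is 0.1 kcal/mol off, within the allowance. The 125 steps counted include this step.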